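On seeing `C[N:6](N)[CH2:2]C.N/[CH:9]=[CH:4]\N>>C[N:6](N)[C@@H:4](N)[C@@H:9](N)[CH2:2]C` the forecaster thought of a single bond adding across a double bond. Partner A is `C[CH2:2][N:6](C)N`, which bears C2 and N6, and partner B is `N/[CH:9]=[CH:4]\N`, which bears C4 and C9. In partner A, N6 carries a methyl group, an amino group and the ethyl group whose methylene carbon is C2. In partner B, C4 and C9 each carry one amino group. Read off the drawing, C2-N6 breaks, C2-C9 and N6-C4 form, and C4-C9 drops to a single bond.

The forecaster pictured a cyclic transition state with a ring of C2, N6, C4 and C9. It reasoned that such a four-center step would be costly. The forecaster thought that the orbitals of the breaking and forming bonds could not all overlap well at once. It also reasoned that a saturated carbon would have to slide from nitrogen to carbon in a tight ring. The two amino groups should make the alkene nucleophilic, and C2 should be a poor electrophile. The forecaster argued that N6 would have to bond to a carbon made electron rich by its own amino group, but probably credited the wrong group, since each amino group enriches the far carbon of the alkene. It concluded that the substituents would give the barrier little help. The C2-N6 bond was expected to be considerably stretched at the transition state, and the N6-C4 bond was expected to be partly made. The forecaster reasoned that breaking and making would have come about equally far, and that the transition state would sit centrally between reactant and product.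

What has to be known to test all this? Does the change pass over one saddle point or several? The path has a single stage, and its saddle point carries a single imaginary frequency of 432i cm-1.

What do the separate partners offer each other in their orbitals? Partner A brings the HOMO of partner A at -5.1 eV at B3LYP-D3(BJ)/def2-SVP and the LUMO of partner A at 1.4 eV at B3LYP-D3(BJ)/def2-SVP. Partner B brings the HOMO of partner B at -5.0 eV at B3LYP-D3(BJ)/def2-SVP and the LUMO of partner B at 1.3 eV at B3LYP-D3(BJ)/def2-SVP. The gap from the HOMO of partner A to the LUMO of partner B at B3LYP-D3(BJ)/def2-SVP, 6.5 eV, and the gap from the HOMO of partner B to the LUMO of partner A at B3LYP-D3(BJ)/def2-SVP, 6.4 eV, are about the same.

Energies need a convention before they mean anything: barriers are counted from the complex of the two partners; unless something else is named they are given in electronic energy, in the gas phase, at ωB97M-V/def2-TZVP//B3LYP-D3(BJ)/def2-SVP. How high, then, is the climb for this step? The calculation gives a barrier of 79.3 kcal/mol in electronic energy above the complex of the two partners at ωB97M-V/def2-TZVP//B3LYP-D3(BJ)/def2-SVP in the gas phase. The blind forecast of 60.0 kcal/mol for the barrier in electronic energy above the complex of the two partners at ωB97M-V/def2-TZVP//B3LYP-D3(BJ)/def2-SVP in the gas phase lies 19.3 kcal/mol under the calculated value. What lies at the far end of the path? Past the saddle point comes a reaction energy in electronic energy between the minima at the two ends of the path at ωB97M-V/def2-TZVP//B3LYP-D3(BJ)/def2-SVP in the gas phase that comes to -18.9 kcal/mol.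

Now the geometry, beginning with the bond that has to go. The path opens with C2-N6 measuring 1.46 Å at the reactant end of the path, and the optimised saddle point has C2-N6 measuring 2.01 Å at the transition state. The forecast of 2.10 Å for C2-N6 is 0.09 Å longer than the calculated value and counts as a hit. What of the new bond from nitrogen to carbon? The path closes with N6-C4 measuring 1.47 Å at the product end of the path, and the transition state has N6-C4 measuring 1.56 Å at the transition state. The forecast of 2.00 Å for N6-C4 is 0.44 Å longer than the calculated value. The other forming bond needs its own numbers: the same structure has C2-C9 measuring 2.47 Å, and the path closes with C2-C9 measuring 1.53 Å at the product end of the path.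

Distances alone leave the electrons unaccounted for, and two new measures need defining: the charges are IAO charges and the bond orders are of Wiberg's kind, in the IAO basis, at B3LYP-D3(BJ)/def2-SVP. How much charge has crossed between the partners at the saddle point? Partner A has given up 0.23 e of charge at the transition state, and partner B has taken up 0.23 e of charge at the transition state. What is shared within the ring of four atoms? The structure shows a bond order of 0.81 for N6-C4 at the transition state, a bond order of 0.45 for C2-N6 and a bond order of 0.37 for C2-C9. The drawn double bond shows a bond order of 1.06 for C4-C9.

How far along its way does each bond stand? N6-C4 has covered 83% of the way to its product bond order, C2-N6 has covered 55% of the way to its product bond order, and C2-C9 has covered 37% of the way to its product bond order. The making of N6-C4 is thus ahead of the breaking of C2-N6, against the forecast that breaking and making would have come about equally far. What of the sequence? Along the path C2-N6 lags behind N6-C4, and along the path N6-C4 changes before C2-C9. Which bonds carry the motion across the saddle point? Of the stretching of the three forming and breaking bonds in the imaginary mode, C2-N6 makes up 53%, and of the stretching of the three forming and breaking bonds in the imaginary mode, C2-C9 makes up 40%. One overall measure remains to be asked for. On average the three forming and breaking bonds stand at 59% of their change in bond order at the transition state, with a synchronicity of 0.79 at the transition state. And where does the transition state stand between the two ends of the path? The blind forecast that the transition state would be central holds: the transition state is central.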